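`F[C:9]F.C[C:3](C)=[CH:1]C1OCCO1`

Start with what sits on the carbons that react. The alkene has two plainly different ends. C3 carries two methyl groups and no hydrogen. C1 carries one hydrogen and a ring, joined through the ring carbon that lies between two oxygens. That ring has five atoms, two of them oxygen, and it is a cyclic acetal. The other partner is tiny: C9 bears two fluorines and nothing else.

Written out, the step is `F[C:9]F.C[C:3](C)=[CH:1]C1OCCO1>>C[C:3]1(C)[C:9](F)(F)[C@@H:1]1C1OCCO1`. The step drawn here, read from left to right, is an addition of a singlet carbene to an alkene (cyclopropanation).

Set the two sides against each other and the drawing tells what has to change. C9 starts out bonded to its two fluorines alone and ends up bonded to four atoms: those two fluorines, C3 and C1. So C9-C3 forms and C9-C1 forms, both in the same step, and C3-C1 drops to a single bond. The two methyl groups stay on C3, and the hydrogen and the acetal ring stay on C1. The product holds a three-membered ring of carbons, with the two fluorines on one corner, the two methyl groups on the next and the hydrogen and the acetal ring on the third.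

The drawing stops there, and distances and energies have to come from the calculation. For the figures from here on, the level here is B3LYP-D3(BJ)/def2-SVP in the gas phase and the kind of energy electronic energy, save where another is named; a barrier is measured from the complex of the two partners. The charges are IAO charges and the bond orders are of Wiberg's kind, in the IAO basis.

Take the distances from C9 to C3 and to C1. At 3% of the stretch of the path in which the bonds change the electronic energy at B3LYP-D3(BJ)/def2-SVP in the gas phase is 1.0 kcal/mol above the complex of the two partners, with C9-C3 at 2.89 Å (bond order 0.08), C9-C1 at 2.58 Å (0.11).

Where does the transition state lie? The transition state is reached at 39% of the stretch of the path in which the bonds change.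

How high is the barrier there? The calculation finds a barrier in electronic energy above the complex of the two partners at B3LYP-D3(BJ)/def2-SVP in the gas phase that comes to 3.6 kcal/mol. Beside it stands a barrier in electronic energy above the complex of the two partners at ωB97M-V/def2-TZVP//B3LYP-D3(BJ)/def2-SVP in the gas phase that comes to 9.3 kcal/mol.

How far have the two forming bonds come at that point? At the transition state the two forming bonds stand, on average, at 36% of their change in bond order; under 40% counts as early and over 60% as late, so it is early; the per cent of the stretch measures something else, the place on the way. The path runs in one stage.

Now look again at C9-C3 and C9-C1. At 75% of the stretch of the path in which the bonds change the electronic energy at B3LYP-D3(BJ)/def2-SVP in the gas phase is 4.2 kcal/mol below the complex of the two partners, with C9-C3 at 2.13 Å (bond order 0.63), C9-C1 at 1.51 Å (0.94). The path goes on beyond the point at 75% of that stretch: the energy there is still 45.9 kcal/mol above the minimum at the product end of the path. The calculation puts the whole step at a reaction energy of -50.1 kcal/mol in electronic energy between the minima at the two ends of the path at B3LYP-D3(BJ)/def2-SVP in the gas phase.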